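The diene `N#C/[CH:4]=[CH:7]/[CH:2]=[CH2:8]` is the same in both reactions and carries a cyano group on C4. Its partner is either `C/[CH:9]=[CH:6]/[N+](=O)[O-]`, the nitro member, or `C/[CH:9]=[CH:6]/C#N`, the cyano member. In each partner a methyl group sits on C9, and the group that varies sits on C6. C6 is itself a reacting atom: the new bond C4-C6 forms there, joining the two carbons that bear the nitrogen-containing groups, while C8-C9 forms at the other end and closes a ring of six atoms. The products are `C[C@H]1CC=C[C@@H](C#N)[C@@H]1[N+](=O)[O-]` and `C[C@H]1CC=C[C@@H](C#N)[C@@H]1C#N`, and both paths are exo.

From the structures alone, the forecaster reasoned that both partners are short of electrons and that the barrier would depend on how well the alkene takes up electron density from the diene. The forecaster judged the nitro group to be the stronger acceptor, which should place the empty orbital of its alkene deeper than in the cyano case. With the group standing directly on a reacting carbon, its effect was expected to be felt in full. The nitro member was therefore expected to have the lower barrier, by a moderate margin.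

For the energies, barriers are counted from the separated molecules; unless something else is named they are given in electronic energy, in the gas phase, at ωB97M-V/def2-TZVP//B3LYP-D3(BJ)/def2-SVP. On the order of the two members, the blind forecast that the nitro member would have the lower barrier holds: the barrier in electronic energy above the separated molecules at ωB97M-V/def2-TZVP//B3LYP-D3(BJ)/def2-SVP in the gas phase for the nitro member, 19.7 kcal/mol, is lower than that for the cyano member, 21.9 kcal/mol. Stated as a difference, the barrier in electronic energy above the separated molecules at ωB97M-V/def2-TZVP//B3LYP-D3(BJ)/def2-SVP in the gas phase of the cyano member lies 2.2 kcal/mol above that of the nitro member. The blind forecast of 3.0 kcal/mol for the gap by which the nitro member would lie below the other, both barriers taken in electronic energy above the separated molecules at ωB97M-V/def2-TZVP//B3LYP-D3(BJ)/def2-SVP in the gas phase, came out 0.8 kcal/mol too large, which counts as a hit.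

The varied group stands on C6. The bond to ask about next is C4-C6. In the optimised saddle point of the first reaction, C4-C6 at the transition state of the nitro member, 2.42 Å, is longer than C8-C9, 2.08 Å. In its counterpart, C8-C9 at the transition state of the cyano member, 2.06 Å, is shorter than C4-C6, 2.45 Å. For the charges, by bond order is meant the Wiberg bond order in the IAO basis, by charge the IAO charge, at B3LYP-D3(BJ)/def2-SVP. At the substituted carbon itself, the charge on C6 at the transition state of the nitro member, -0.11 e, is more positive than that at the transition state of the cyano member, -0.19 e. Elsewhere in the reacting ring, the two members are about the same in the C8-C9 distance, the charge on C8, the charge on C4 and the charge on C9, all at the transition state. As to the place of the saddle point along the path, the transition state is early in both members. At the end of the step, the reaction energy in electronic energy between the separate, relaxed molecules of the two sides at ωB97M-V/def2-TZVP//B3LYP-D3(BJ)/def2-SVP in the gas phase for the cyano member, -40.3 kcal/mol, is higher than that for the nitro member, -43.5 kcal/mol. With the functional and basis of the geometries themselves, the barrier in electronic energy above the separated molecules at B3LYP-D3(BJ)/def2-SVP in the gas phase for the nitro member, 12.5 kcal/mol, is lower than that for the cyano member, 15.5 kcal/mol.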